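I begin with the drawing: `c1cccc(C(=O)N[N:7]([CH:1]2[CH2:2][CH2:6][CH2:5][CH2:3][CH2:4]2)C(c2ccccc2)=O)c1`. I start at a phenyl ring. It carries a carbonyl group. That carbonyl carbon holds a nitrogen with a hydrogen on it. Next comes N7, bonded straight to that nitrogen. N7 also holds a benzoyl group. Its last bond goes to C1. C1 opens the ring, and I trace it: C1-C2-C6-C5-C3-C4, then back to C1. That ring is my moving part. What happens here is a cyclohexane ring passing out of its chair. The chair is the one in which N7 on C1 is axial. The neural network potential OrbMol v2 supplied energies and structures. Before I open the results, I go through the blind forecast.

The forecaster began from bare cyclohexane as a baseline and asked how the substituent would shift its barrier and its twist-boat gap. N7 looked bulky, a fully substituted, nearly flat amide-type nitrogen, and as an axial group on C1 it pressed against the axial hydrogens on C6 and C3, leaving the start already strained. The forecaster reasoned that the flat nitrogen could turn edge-on and that contact between carbonyl, phenyl and ring hydrogens would recover some of that loss. Moving towards the twist-boat let C1 place N7 in a roomier pseudo-equatorial or isoclinal position, which released the strain and put the end point below the parent gap. Where C2, C1, C4 and C3 flattened, the eclipsed ring torsions were taken as a mostly intrinsic cost, but part of the axial strain was already gone there and the substituent swung outward, which put the barrier a little under the parent value. The side chain was thought to rotate only a little, with its amide planes intact.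

Now I open the calculation. A chair lies at the start and a twist-boat at the end. The ring's puckering amplitude moves from 0.53 Å through 0.58 Å in the transition state to 0.78 Å. The potential imitates ωB97M-V/def2-TZVPD. Whether this chair is the lower of the two was not computed. Numbers mean gas-phase electronic energy, counted from the first minimum. I read off an 8.9 kcal/mol barrier. The path started from a single initial conformer. For the barrier the guess stood at 9.6 kcal/mol, 0.7 kcal/mol too high. The step ends 3.0 kcal/mol above its start. The guess of 4.0 kcal/mol for the end minus the start came out 1.0 kcal/mol too high. I also note 5.9 kcal/mol for the reverse step. This is the first leg of a ring inversion; the way on to the other chair was not computed.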